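The question: which bonds change in `COC[C@:3]1([Cl:8])[N:4]=[N:5]1>>COC[C:3][Cl:8].[N:4]#[N:5]`, how high is the barrier of this step, and what does that barrier carry over to a next step of its class? As drawn, the reacting carbon C3 bears a chlorine atom, Cl8, and a methoxymethyl side chain, whose methylene carbon is the atom joined to C3; the ether oxygen stands next to that methylene carbon, and a methyl group ends the chain. As drawn, from left to right, this step is a loss of dinitrogen from a diazirine to a carbene. The reactant `COC[C:3]1([Cl:8])[N:4]=[N:5]1` is one molecule with one ring. That ring is three-membered as drawn, made of one carbon and two nitrogens. C3 is the ring carbon and holds four bonds: to N4, to N5, to Cl8 and to the methylene carbon. It carries no hydrogen. N4 and N5 are joined to each other by a double bond, and each has C3 as its only other neighbour. Two bonds break in this step, C3-N4 and C3-N5, and no bond forms as drawn. These two bonds are the only links between the nitrogen pair and the rest of the molecule. The methylene carbon, the ether oxygen and the methyl group stand in none of the bonds that change. The right side holds two molecules. In `[N:4]#[N:5]`, N4-N5 is a triple bond and each nitrogen bears nothing else. In `COC[C:3][Cl:8]` the ring is gone, and C3 bears two neighbours, Cl8 and the methylene carbon. The bond C3-Cl8 is drawn single on both sides. Electronic energies in the gas phase, barriers from the reactant at its lowest located minimum; both levels on geometries from B3LYP-D3(BJ)/def2-SVP. From B3LYP/def2-SVP to B3LYP-D3(BJ)/def2-SVP this step's barrier goes from 34.1 kcal/mol to 33.3 kcal/mol: by -0.8 kcal/mol. Eight of ten of the 56 steps of its class computed alike show a move between -0.9 kcal/mol and +0.7 kcal/mol, with a median of -0.2 kcal/mol: this step lies inside that span. The class's median move, -0.2 kcal/mol, is small: what counts on a next step of this class computed alike is the allowance: the barrier at B3LYP/def2-SVP with the median added came within 0.9 kcal/mol of the barrier at B3LYP-D3(BJ)/def2-SVP in eight of ten or more of these steps. On this step itself 34.1 kcal/mol with the median added gives 33.9 kcal/mol, 0.6 kcal/mol from the 33.3 kcal/mol at B3LYP-D3(BJ)/def2-SVP: within that allowance; taken as it is, the barrier at B3LYP/def2-SVP misses that at B3LYP-D3(BJ)/def2-SVP by 0.8 kcal/mol; this step is one of the 56 steps counted.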